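The two partners are `[CH2:2]=[CH:1][C:4](=[O:5])C(F)(F)F` and `[CH:8]1=[CH:7]OCC1`. In the first, the carbonyl carbon C4 carries a trifluoromethyl group, the oxygen O5 and the vinyl carbon C1, which ends in the methylene carbon C2. In the second, a five-membered ring holds one oxygen, and that oxygen sits directly on C7 of the ring's double bond, while C8 is joined to a ring methylene group. The product `FC(F)(F)[C:4]1=[CH:1][CH2:2][C@H:7]2OCC[C@H:8]2[O:5]1` has a new six-membered ring fused to the old five-membered one. Two bonds form: C2-C7 forms, and O5-C8 forms. Within the chain from C2 to O5 the drawn bonds shift as well. C2-C1 drops to a single bond, C1-C4 rises to a double bond, C4-O5 drops to a single bond, and C7-C8 drops to a single bond. The labelled reaction is `FC(F)(F)[C:4]([CH:1]=[CH2:2])=[O:5].C1C[CH:8]=[CH:7]O1>>FC(F)(F)[C:4]1=[CH:1][CH2:2][C@H:7]2OCC[C@H:8]2[O:5]1`. The reacting atoms close a ring of six atoms at the transition state, in the exo arrangement.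

From the structures alone, the forecaster reasoned that the trifluoromethyl group draws electron density out of the carbonyl group and its vinyl neighbour, while the ring oxygen was thought to push density into the double bond of the other partner. Partners suited to each other in this way should react in a single event through one transition state, with no intermediate expected. The forecaster argued that the pairing of atoms here runs against the natural polarisation of the oxygen-bearing alkene. It reasoned that C2 is the most electrophilic site and that O5 is a poor nucleophile, so the carbon-carbon bond was expected to change before the carbon-oxygen bond. The barrier was expected to stand above that of an ideally paired case, yet the forecaster thought that the trifluoromethyl ketone would keep it accessible. The transition state should sit midway along the bond changes.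

Two conventions come before the numbers. For the energies, the level is B3LYP-D3(BJ)/def2-SVP in the gas phase and the energies are given in electronic energy, unless something else is named; a barrier is counted from the complex of the two partners. For the bonds, the charges are IAO charges and the bond orders are of Wiberg's kind, in the IAO basis.

The path is followed through the two new contacts, starting on the reactant side of the summit: at 27% of the stretch of the path in which the bonds change the electronic energy at B3LYP-D3(BJ)/def2-SVP in the gas phase is 18.6 kcal/mol above the complex of the two partners, with C2-C7 at 2.33 Å (bond order 0.18), O5-C8 at 2.29 Å (0.14). Where does the summit itself lie? In the calculation, the transition state lies at 46% of the stretch of the path in which the bonds change. Its height is a barrier in electronic energy above the complex of the two partners at B3LYP-D3(BJ)/def2-SVP in the gas phase that comes to 22.6 kcal/mol. Single points on the same geometries yield a barrier in electronic energy above the complex of the two partners at ωB97M-V/def2-TZVP//B3LYP-D3(BJ)/def2-SVP in the gas phase that comes to 26.9 kcal/mol. On the height, the blind forecast of 19.0 kcal/mol for the barrier in electronic energy above the complex of the two partners at B3LYP-D3(BJ)/def2-SVP in the gas phase was 3.6 kcal/mol too low. As to the place of the summit, the blind forecast that the transition state would be central does not hold: judged by how far the bond changes have come, the transition state is early.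

Beyond the summit the same two contacts are the thing to look at again: at 75% of the stretch of the path in which the bonds change the electronic energy at B3LYP-D3(BJ)/def2-SVP in the gas phase is 6.6 kcal/mol above the complex of the two partners, with C2-C7 at 1.75 Å (bond order 0.84), O5-C8 at 1.87 Å (0.65). The shape of the profile is one question that remains: the blind forecast that the path would run in one stage holds: the path runs in one stage. The sequence of the two new bonds is the other. The computed path shows that C2-C7 reaches half of its change at 50% of the stretch of the path in which the bonds change, and that O5-C8 reaches half of its change at 59% of that stretch. The blind forecast that C2-C7 would change before O5-C8 along the path has the numbers leaning in its favour: they put C2-C7 ahead, though not by enough on every measure for a firm call.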